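Which bonds must be made and which broken among the labelled atoms of `[N-:4]=[N+:1]=[O:2].CNC(=O)[CH:6]=[CH2:3]>>CNC(=O)[C@@H:6]1[N:4]=[N:1][O:2][CH2:3]1`? As drawn, from left to right, this step is a 1,3-dipolar cycloaddition of nitrous oxide to an alkene. The left side holds two molecules. Nitrous oxide is an open chain of three atoms, N4, N1 and O2, with N1 in the middle, a formal negative charge on N4 and a formal positive charge on N1. The alkene has C3 and C6 as its doubly bonded carbons: C3 is a methylene end, and C6 bears one hydrogen and, through the carbonyl carbon, a methylamide group. The right side holds one molecule, `CNC(=O)[C@H:6]1[CH2:3][O:2][N:1]=[N:4]1`. O2-C3 forms at the oxygen end of nitrous oxide, and N4-C6 forms at its nitrogen end. C3-C6 drops to a single bond, as does O2-N1; no pair of atoms loses its bond altogether. The new ring has five atoms, C6, N4, N1, O2 and C3, and carries no formal charge. C6, with its amide group, is a stereocentre in the product, drawn as one configuration.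

The geometries come from B3LYP-D3(BJ)/def2-SVP and stay the same at both levels; each reaction energy is taken between the separate, relaxed molecules of the two sides; the comparison is of electronic energies in the gas phase. This step's reaction energy reads -4.3 kcal/mol at B3LYP/def2-SVP and -8.3 kcal/mol at B3LYP-D3(BJ)/def2-SVP; the shift is -4.0 kcal/mol. Over 152 counted steps of this class, the median shift is -5.1 kcal/mol and eight of ten fall between -6.3 kcal/mol and -3.9 kcal/mol; this step is among those counted and lies inside that span. Given a further step of the class, take 5.1 kcal/mol off its reaction energy at B3LYP/def2-SVP to estimate the one at B3LYP-D3(BJ)/def2-SVP; the margin is 1.2 kcal/mol, that span's farthest reach from its median; such a margin covers the move from one level to the other and says nothing of the error left at the second. For this step the rule yields -4.3 kcal/mol less 5.1 kcal/mol, that is -9.4 kcal/mol, against -8.3 kcal/mol at B3LYP-D3(BJ)/def2-SVP; 1.1 kcal/mol apart, inside the margin.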